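Start at the reactant end of the path, with every bond still as drawn: methanol and a ketone, `[CH3:5][OH:1].COC[C:9](c1ccc(C(F)(F)F)cc1)=[O:3]>>[CH2:5]=[O:1].COC[C@@H:9](c1ccc(C(F)(F)F)cc1)[OH:3]`. As drawn, from left to right, this step is an uncatalysed transfer of two hydrogens from an alcohol to a carbonyl group.

Notes for later, atom by atom. On the methanol side, `[CH3:5][OH:1]`, C5 carries O1, H5 and two further hydrogens, and O1 carries H1. C5 is a methyl carbon, so its one neighbour other than hydrogen is O1. On the ketone side, `COC[C:9](c1ccc(C(F)(F)F)cc1)=[O:3]`, C9 is the carbonyl carbon, double-bonded to O3, and it carries no hydrogen. O3 has C9 as its one neighbour. The two other substituents on C9 are both joined through carbon. One is a methoxymethyl group: a methylene next to C9, then an ether oxygen, then a methyl. The other is a six-membered benzene ring joined directly to C9, with a trifluoromethyl group on the ring carbon para to that attachment.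

Now the bookkeeping. H5 goes across from C5 to C9: H5-C5 breaks and H5-C9 forms. H1 goes across from O1 to O3: O1-H1 breaks and H1-O3 forms. Each hydrogen therefore moves between atoms of the same element, carbon to carbon and oxygen to oxygen. That makes two bonds that form and two that break, all in the same step. The heavy atoms carry the remaining changes: C5-O1 rises to a double bond and C9-O3 drops to a single bond.

At the far end of the path, C5 and O1 have become formaldehyde, `[CH2:5]=[O:1]`, with C5 still holding its two further hydrogens. The ketone has become the alcohol `COC[C@H:9]([OH:3])c1ccc(C(F)(F)F)cc1`. In it, C9 carries four different groups: the former H5, O3, the methoxymethyl group and the substituted benzene ring. The product is drawn with one configuration at C9, and O3 now carries the former H1. The methoxymethyl group and the ring with its trifluoromethyl group pass through unchanged, with none of their own bonds forming or breaking.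

How far a bond has come means the share that it has made of its change in Wiberg bond order between the path's two ends; energies are electronic, at B3LYP-D3(BJ)/def2-SVP, in the gas phase, counted from the complex of the two partners. 35.1 kcal/mol up to the saddle point, +8.9 kcal/mol from end to end of the path. At the saddle point H5-C9 measures 1.36 Å (bond order 0.45), H1-O3 measures 1.14 Å (bond order 0.49), H5-C5 measures 1.34 Å (bond order 0.47) and O1-H1 measures 1.24 Å (bond order 0.38). On the mean the four forming and breaking bonds have come 53% of their way at the saddle point; the 40 steps of its class computed alike show a median of 51%, eight of ten between 47% and 54%: this step lies at the upper edge of that span, within a point of its end. Of these steps the half with a reaction energy of +5.8 kcal/mol or under has its saddle points at a median of 50%, the other half at 53%: in this class the bonds have come less far at the saddle points of the less uphill steps; this step is of the more uphill half. Three classes computed alike, in the order of their median reaction energies, each with that median and with the median of how far the bonds have come at its saddle points: 1,474 steps of the kind a 1,3-dipolar cycloaddition of a nitrile oxide to an alkene: -34.6 kcal/mol, 26%; 468 steps of the kind a 1,3-dipolar cycloaddition of an azide to an alkene: -20.4 kcal/mol, 35%; this step's own class, 40 steps: +5.8 kcal/mol, 51%. Eight of ten or more of the steps of this step's class keep within 4 points of its median; allow for as much on a next step of the class; less far the less uphill that next step is. At the more reliable ωB97M-V/def2-TZVP the median reaction energy for the 1,3-dipolar cycloaddition of a nitrile oxide to an alkene would be about -45 kcal/mol in place of -34.6 kcal/mol.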